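What can be read off the drawing before anything is computed? The reactants are `CC(C)[N:7]=[C:3]=O` and `O=[CH2:6]`, and the product is `CC(C)[NH:7][C:3](=O)[CH:6]=O`. N7 carries an isopropyl group and is doubly bonded to C3, which is doubly bonded to an oxygen on its other side. C6 is the carbonyl carbon of the second reactant and bears H6. Setting the two sides next to each other, C3-C6 forms, N7-H6 forms and C6-H6 breaks. In the drawing N7-C3 drops to a single bond. The reacting atoms C3, C6, H6 and N7 make a ring of four atoms at the saddle point.

What would one expect from that alone? The forecaster reasoned that the cost would come from breaking the aldehyde bond to hydrogen and from forcing four atoms into a small ring. It reasoned that C3 should attract C6, but that C6 should be a poor partner for it, being electrophilic in the forecaster's view. The new carbon-carbon bond was therefore expected to be long and weak at the saddle point. The forecaster thought the saddle point would be reached mainly by stretching the bond from C6 to H6, so that this bond should have lost a larger share than the carbon-carbon bond would have won. With no catalyst to help, the forecaster expected a high barrier.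

The RGD1 data set gives the saddle point and the energies: electronic energies at B3LYP-D3/TZVP in the gas phase, each side as the set optimised it, each molecule on its own. Ours, on the set's geometries, are the bond orders (Wiberg, IAO basis) and the IAO charges, at B3LYP-D3(BJ)/def2-SVP. The set assigned the saddle point to this reaction with a trained classifier, and it reports no path followed from it at a DFT level.

How long are the three bonds in the ring? The optimised saddle point shows lengths of 2.11 Å for C3-C6 and 1.29 Å for N7-H6 and 1.46 Å for C6-H6 at the transition state. On the forming carbon-carbon contact: the forecast of 2.05 Å for C3-C6 was 0.06 Å too short, which counts as a hit. The forecast of 1.35 Å for C6-H6 was 0.11 Å too short, which counts as a hit.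

Lengths alone do not say how much bonding is there, so what do the bond orders say? The analysis finds a C3-C6 bond order of 0.29 and a C6-H6 bond order of 0.33. Comparing these two bonds by their shares: the forecast that C6-H6 would be further along than C3-C6 at the transition state holds: C6-H6 is further along than C3-C6 at the transition state; by the shares of their change, 64% for C6-H6 and 31% for C3-C6. For the third bond of the ring, N7-H6 has made 45% of its change in bond order. Where does the saddle point stand overall? The three forming and breaking bonds have made 47% of their change in bond order on average, and this is a central transition state.

How high is the climb? The data set reports a 66.9 kcal/mol barrier above the separate reactants. As for the height, the blind forecast of 43.0 kcal/mol for the barrier was 23.9 kcal/mol too low. How do the two sides compare? Between them lies a reaction energy of -20.1 kcal/mol. The way back then faces an 87.0 kcal/mol reverse barrier above the product.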